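A careful reader starts with what is on the table: two molecules, `C#CC(C)(C)c1ccco1` and `CSO`, and two ways of joining them. Before any energy, what has to be known is which atoms are in play. The labelled forms tell us: `CC(C)(c1ccco1)[C:7]#[CH:2]` and `C[S:3][OH:5]`. The alkyne end C2 carries one hydrogen. Its neighbour C7 carries a carbon that holds two methyl groups and the furan ring. In the other molecule, S3 is bonded to a methyl group and to O5, and O5 holds H5.

The fork lies in which alkyne carbon takes the sulfur and which takes the hydrogen. One path is drawn as `CC(C)(c1ccco1)[C:7]#[CH:2].C[S:3][OH:5]>>CC(C)(c1ccco1)/[CH:7]=[CH:2]/[S@@:3](C)=[O:5]`. On it, C2-S3 forms, C7-H5 forms and O5-H5 breaks, and each of the two alkyne carbons ends with one hydrogen. The rival path is drawn as `CC(C)(c1ccco1)[C:7]#[CH:2].C[S:3][OH:5]>>CC(C)(c1ccco1)[C:7](=[CH2:2])[S@@:3](C)=[O:5]`. On it, C7-S3 forms, C2-H5 forms and O5-H5 breaks. Here C2 ends as a methylene end, and C7 holds the sulfur as well as the carbon with the methyl groups. Both drawings share a great deal: C2-C7 is triple on the left and double on the right, and S3 ends with its methyl group, a new bond to carbon and a double bond to O5.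

That leaves several things open. What do the two transition states look like? How high does each stand above the separated molecules? Do the two products differ in energy? None of this can be read off the drawings, so each question has to wait for its number.

Begin with the path that puts sulfur on C2. In the transfer of H5 and the approach of S3, where do the three atom pairs stand at the saddle point? The optimised structure has lengths of 1.45 Å for C7-H5 and 2.35 Å for C2-S3 and 1.16 Å for O5-H5 at the transition state of the sulfur at less substituted carbon path. Now the same question for the path that puts sulfur on C7. Its saddle point has lengths of 1.48 Å for C2-H5 and 2.35 Å for C7-S3 and 1.14 Å for O5-H5 at the transition state of the sulfur at more substituted carbon path.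

Lengths alone give no energies, and the barriers need a stated footing. Here it is: the level here is ωB97M-V/def2-TZVP//B3LYP-D3(BJ)/def2-SVP in the gas phase and the kind of energy electronic energy, save where another is named; a barrier is measured from the separated molecules. How high, then, are the two saddle points? Set side by side, from the sulfur at more substituted carbon path to the sulfur at less substituted carbon path the barrier in electronic energy above the separated molecules at ωB97M-V/def2-TZVP//B3LYP-D3(BJ)/def2-SVP in the gas phase goes up by 5.6 kcal/mol, from 8.9 kcal/mol to 14.5 kcal/mol. With both barriers now in view, the sulfur at more substituted carbon path is favoured over the sulfur at less substituted carbon path, of the paths computed.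

What sets the two transition states apart? A sceptic wants the progress of the bonds before anything else, and that needs a yardstick: by bond order is meant the Wiberg bond order in the IAO basis, at B3LYP-D3(BJ)/def2-SVP. Taking the paths side by side, the two paths are about the same in the O5-H5 distance, the mean share of their change in bond order that the three forming and breaking bonds have made and the synchronicity, all at the transition state. What about the hydrogen in transit on each path? For the path with sulfur going to C2, O5-H5 and C7-H5 are about equally far along at the transition state of the sulfur at less substituted carbon path. For its rival, O5-H5 and C2-H5 are about equally far along at the transition state of the sulfur at more substituted carbon path.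

Could the gap simply mirror a difference between the products? The relaxed molecules answer that: the reaction energy in electronic energy between the separate, relaxed molecules of the two sides at ωB97M-V/def2-TZVP//B3LYP-D3(BJ)/def2-SVP in the gas phase on the sulfur at more substituted carbon path, -32.0 kcal/mol, and that on the sulfur at less substituted carbon path, -32.2 kcal/mol, are about the same.

One check remains: what do the two barriers come to with the method that produced the geometries? In the calculation, the barrier in electronic energy above the separated molecules at B3LYP-D3(BJ)/def2-SVP in the gas phase on the sulfur at more substituted carbon path, 3.0 kcal/mol, is lower than that on the sulfur at less substituted carbon path, 8.0 kcal/mol.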